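`C/C(c1ccncc1)=[C:7]1/[CH2:3][C:6](=O)[O:1]1`

C3-C6 and O1-C7 are the two bonds that have to break in `C/C(c1ccncc1)=[C:7]1/[CH2:3][C:6](=O)[O:1]1>>CC(c1ccncc1)=[C:7]=[CH2:3].O=[C:6]=[O:1]`.

The step drawn here, read from left to right, is a loss of carbon dioxide from a 4-alkylidene beta-lactone to an allene.

Where do these two bonds lie in the reactant? Both belong to the four-membered ring of `C/C(=[C:7]1/[CH2:3][C:6](=O)[O:1]1)c1ccncc1`, whose atoms run O1, C6, C3, C7 and back to O1.

What does each ring atom carry? C6 is the carbonyl carbon, with a double bond to an oxygen outside the ring. O1 is the ring oxygen, singly bonded to C6 and C7. C3 is a methylene group between C6 and C7. C7 carries a double bond to a carbon outside the ring, and that carbon bears a methyl group and a pyridine ring, joined through the ring carbon para to the pyridine nitrogen.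

How does the ring divide? Cutting the two bonds leaves two fragments of two ring atoms each: C6 with O1, and C3 with C7.

What is new in the products? In `O=[C:6]=[O:1]`, C6-O1 rises to a double bond, and C6 now bears two double-bonded oxygens. In `[CH2:3]=[C:7]=C(C)c1ccncc1`, C3-C7 rises to a double bond, C7 stands between two double bonds, and C3 is a terminal methylene end.

Gas phase, electronic energies, barriers from the reactant at its lowest located minimum; the geometries come from B3LYP-D3(BJ)/def2-SVP.

This step's barrier reads 48.7 kcal/mol at B3LYP/def2-SVP and 48.1 kcal/mol at B3LYP-D3(BJ)/def2-SVP, a move by -0.6 kcal/mol.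

The class's own record, 60 steps computed alike: a median move of -0.8 kcal/mol, eight of ten from -1.4 kcal/mol to -0.4 kcal/mol: this step lies inside that span.

In eight of ten or more of these steps the class's median, added to the barrier at B3LYP/def2-SVP, gave the barrier at B3LYP-D3(BJ)/def2-SVP to within 0.6 kcal/mol: on a next step of the class computed alike allow for that much.

If nothing is added, this step's barrier at B3LYP/def2-SVP is 0.6 kcal/mol off the one at B3LYP-D3(BJ)/def2-SVP; adding the median gives 47.9 kcal/mol and leaves 0.2 kcal/mol: within the allowance.

This step is itself among the 60 steps counted.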